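The bonds to make and break are spelled out in `CC1(C)N[C:9](C)(C)[CH:7]1[OH:6]>>CC(C)(N[CH:9](C)C)[CH:7]=[O:6]`: C9-H6 has to be made, while O6-H6 and C9-C7 have to be broken. The steps of its class are taken from two public data sets and computed anew: those in which the same pattern of bonds between the same elements forms, breaks and changes in order.

The starting material, `CC1(C)N[C:9](C)(C)[CH:7]1[OH:6]`, is an azetidine that carries an alcohol: a saturated four-membered ring of three carbons and one nitrogen. The nitrogen has one hydrogen of its own and two carbon neighbours in the ring. One of these neighbours is C9, which carries two methyl groups. The other is an unlabelled carbon, which also carries two methyl groups. Neither of these two carbons has a hydrogen as drawn. C7 is joined to both of them and has no bond to the nitrogen. It bears one hydrogen and the hydroxyl group, and O6 of that group is the one oxygen in the molecule, with H6 on it. One neutral molecule is drawn on the left and one on the right, with no charged atom on either side and no other reagent.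

In this step H6 leaves O6 and ends up on C9. C9-C7 is lost, and the four-membered ring opens with it. C7-O6 rises to a double bond. The reacting atoms C9, H6, O6 and C7 form a ring of four atoms at the saddle point. The product, `C[CH:9](C)NC(C)(C)[CH:7]=[O:6]`, is an open-chain amino aldehyde: C7 is now the aldehyde carbon, and C9, now bearing the former H6, belongs to an isopropyl group on the nitrogen.

Electronic energies in the gas phase, barriers from the minimum at the reactant end of the path; both levels on geometries from B3LYP-D3(BJ)/def2-SVP. The barrier of this step: 76.9 kcal/mol at B3LYP/def2-SVP; 76.9 kcal/mol at B3LYP-D3(BJ)/def2-SVP; the move, 0.0 kcal/mol. Eight of ten of the 194 steps of its class computed alike show a move between -0.4 kcal/mol and +0.4 kcal/mol, with a median of 0.0 kcal/mol: this step lies inside that span. Between B3LYP/def2-SVP and B3LYP-D3(BJ)/def2-SVP the class's median move is small, 0.0 kcal/mol: on a next step of this class computed alike it is the allowance that counts: 0.4 kcal/mol around the barrier at B3LYP/def2-SVP with the median added, as in eight of ten or more of these steps. For this step the sum is 76.9 kcal/mol and the barrier at B3LYP-D3(BJ)/def2-SVP 76.9 kcal/mol: 0.0 kcal/mol apart, within the allowance; with nothing added the two barriers lie 0.0 kcal/mol apart; this step is one of the 194 steps counted.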